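`Cl[C:8](=[CH2:5])[CH:4]=[O:9].C1C[CH:3]=[CH:7]1>>Cl[C:8]1=[CH:4][O:9][C@@H:3]2CC[C@@H:7]2[CH2:5]1`

`F[C:8](=[CH2:5])[CH:4]=[O:9].C1C[CH:3]=[CH:7]1>>F[C:8]1=[CH:4][O:9][C@@H:3]2CC[C@@H:7]2[CH2:5]1`

One class holds both reactions shown: taken from left to right as drawn, either one is a hetero-Diels-Alder reaction of a heterodiene with an alkene.

Same in both: cyclobutene stands on the left-hand side, with its double bond C7-C3, beside an open chain of C5, C8, C4 and O9 that has double bonds C5-C8 and C4-O9. The right-hand side of each is one bicyclic molecule: a six-membered ring of O9, C3, C7, C5, C8 and C4, sharing C3 and C7 with the four-membered ring. Two bonds form, C5-C7 and O9-C3. C5-C8, C4-O9 and C7-C3 each drop to a single bond, and C8-C4 rises to a double bond. The one change between the reactions: the chloro member has chlorine on C8, the fluoro member fluorine. On the left-hand side the halogen sits on an atom of the C5-C8 double bond, on the right-hand side on an atom of the C8-C4 double bond. So it stands on an atom whose bonds change, though neither new bond ends on C8. C5, one neighbour of C8, carries C5-C7.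

The four reaction energies are electronic energies, computed for the gas phase; for both members the reaction energy is taken between the separate, relaxed molecules of the two sides, right-hand side less left-hand side; lower means further towards the negative; at 1.0 kcal/mol or less apart, two reaction energies are too close to call; structures are not part of the comparison: reactants and products are those optimised at B3LYP-D3(BJ)/def2-SVP for both levels.

At M06-2X/def2-TZVP the reaction energy of the chloro member is -37.7 kcal/mol and that of the fluoro member -34.4 kcal/mol, so that the chloro member lies 3.3 kcal/mol lower.

The chloro member's reaction energy at ωB97M-V/def2-TZVP amounts to -37.1 kcal/mol, the fluoro member's to -33.9 kcal/mol: a difference of 3.2 kcal/mol, and the chloro member lies lower.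

The difference, the fluoro member's reaction energy less the chloro member's, is what a formal exchange would cost or give: the fluoro member's reaction forwards together with the chloro member's backwards.

From M06-2X/def2-TZVP to ωB97M-V/def2-TZVP, +0.6 kcal/mol is the shift of the chloro member's reaction energy and +0.5 kcal/mol that of the fluoro member's; the difference reads +3.3 kcal/mol at M06-2X/def2-TZVP and +3.2 kcal/mol at ωB97M-V/def2-TZVP and so changes by 0.1 kcal/mol.

In this class, where 112 pairs of 141 reactions are counted, 0.3 kcal/mol is the median size of a difference's change, 0.5 kcal/mol that of a reaction energy's shift; in eight pairs out of ten the change is 0.5 kcal/mol or less; a lower member is named at M06-2X/def2-TZVP in 85 pairs; at ωB97M-V/def2-TZVP that member stays lower in 80, gives way in none, and the call is too close in 5; the pairs counted for the class include this pair.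

Given a further pair from this class, the difference at ωB97M-V/def2-TZVP can be put equal to the one at M06-2X/def2-TZVP, a rule that is off by 0.5 kcal/mol or less eight times out of ten; the ranking is kept in 80 of 85 ranked pairs; a difference changes by 0.3 kcal/mol in the median, a reaction energy on its own shifts by 0.5 kcal/mol: more, though not twice as much; the accuracy of either level is not what these counts test.

This pair: a change of 0.1 kcal/mol in the difference, within the 0.5 kcal/mol that covers eight pairs in ten; the chloro member stays the lower member, at M06-2X/def2-TZVP and at ωB97M-V/def2-TZVP.

How often such an estimate holds was counted on some computed cases of the class; for further cases it may hold less often.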